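`[CH:6]#[N+:2][CH2-:3].C[Si](C)(C)CC[C:4]#[CH:8]`

On the ylide side, C6 carries one hydrogen and is triple-bonded to N2, which bears a positive formal charge; N2 is also bonded to C3, a methylene end with a negative formal charge. On the alkyne side, C8 carries one hydrogen, and C4 carries a two-carbon chain that ends in a trimethylsilyl group. The reaction as drawn is `[CH:6]#[N+:2][CH2-:3].C[Si](C)(C)CC[C:4]#[CH:8]>>C[Si](C)(C)CC[C:4]1=[CH:8][CH2:3][N:2]=[CH:6]1`. The step drawn here, read from left to right, is a 1,3-dipolar cycloaddition of a nitrile ylide to an alkyne. Two new carbon-carbon single bonds appear on the product side: C6-C4 joins the ylide carbon that bears hydrogen to the alkyne carbon that bears the chain, and C3-C8 joins the methylene end to the alkyne carbon that bears hydrogen. The drawing breaks no bond outright. C4 and C8, triple-bonded in the alkyne, are double-bonded in the product, and N2 and C6, triple-bonded in the ylide, are double-bonded there as well. The product is a single molecule with no formal charges, built on a five-membered ring of four carbons and one nitrogen. In that ring, C3 is a methylene carbon between N2 and C8, and C4 is the one ring atom with a carbon substituent. The comparison is of electronic energies in the gas phase; a reaction energy is the difference between the separate, relaxed molecules of the two sides; both levels are run on one set of geometries, from B3LYP-D3(BJ)/def2-SVP. For this step the calculation gives a reaction energy of -89.7 kcal/mol at M06-2X/def2-TZVP and of -94.1 kcal/mol at ωB97M-V/def2-TZVP; the shift is -4.4 kcal/mol. Within the class, over 296 counted steps, the same change of level shifts the reaction energy by -4.8 kcal/mol in the median, by -5.7 kcal/mol to -4.2 kcal/mol in eight of ten; among those counted, this step lies inside that span. With a further step of this class in hand, the reaction energy at ωB97M-V/def2-TZVP is estimated as the one at M06-2X/def2-TZVP less 4.8 kcal/mol; 0.9 kcal/mol is the margin (how far that span reaches from its median); it is the shift's spread that the margin measures: how near either level comes to the true value is another matter. Worked on this step, -89.7 kcal/mol less 4.8 kcal/mol makes -94.5 kcal/mol; the value computed at ωB97M-V/def2-TZVP is -94.1 kcal/mol; the two values lie 0.4 kcal/mol apart, inside the margin.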